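How close can someone get to this reaction's transition state by looking at the structures alone?

Let us begin with what the forecaster had in front of it: the drawn structures and the bonds that change, and no number from the calculation. Here is the reaction as drawn: `C1NC(=CC(c2ccc(OC)c(OC)[c:6]2[O-:4])=NC1)c1ccccc1.c1c([CH2:3][Br:7])ccc(F)c1>>c1(F)ccc(cc1)[CH2:3][O:4][c:6]1c(C2=NCCNC(c3ccccc3)=C2)ccc(c1OC)OC.[Br-:7]`. In the substrate, ring carbon C6 bears O4, the oxygen with the negative charge. One neighbour of C6 bears a methoxy group, and the other bears a seven-membered ring. The fluorobenzyl bromide has its bromine, Br7, on the methylene carbon C3. O4-C3 forms and C3-Br7 breaks. The drawing shows a displacement of halide from an alkyl halide by an aryloxide.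

Now follow the forecaster's thinking. The forecaster reasoned that the charge on O4 would spread into the ring and the imine. It thought that this should make the oxygen less reactive than a simple alkoxide. The forecaster argued that the ring next to C3 should activate that benzylic carbon and that bromide would leave readily. The forecaster assumed that weak contacts between the partners would be partly given up at the saddle point. The forecaster concluded with one figure for the barrier. The forecaster pictured a transition state with C3-Br7 stretched and O4-C3 long beside the same bond in the product.

Now for the calculation itself. A neural network potential named OrbMol v2 supplied both geometries and energies. The scale is gas-phase electronic energy, from the complex of the two partners, except where stated. For this step it arrives at a 15.0 kcal/mol barrier. The blind forecast of 11.0 kcal/mol for the barrier lies 4.0 kcal/mol under the calculated value. The path was followed from one starting conformer.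

Next we look at the bonds, and one definition helps here: charges and Wiberg bond orders were taken from GFN2-xTB. The saddle point shows a bond order of 0.28 for O4-C3 at the saddle point, a bond order of 0.50 for C3-Br7 and a bond order of 1.30 for C6-O4. Between the two partners, the substrate has given up charge at the saddle point, and the fluorobenzyl bromide has taken up charge at the saddle point.

Now the lengths, one bond at a time. For the bond to bromine, the optimised structures have C3-Br7 measuring 1.97 Å at the path's start and C3-Br7 measuring 2.43 Å at the saddle. The guess of 2.35 Å for C3-Br7 is 0.08 Å shorter than the calculated value. For the bond to oxygen, the computed structures give O4-C3 measuring 1.44 Å at the product end and O4-C3 measuring 2.10 Å at the saddle. The forecast of 2.03 Å for O4-C3 is 0.07 Å shorter than the calculated value. The potential imitates ωB97M-V/def2-TZVPD.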